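The cyanomethyl member: `N#CC/[CH:8]=[CH:1]/[CH2:9][O:5][CH:3]=[CH2:2]>>N#CC[C@H:8]([CH2:2][CH:3]=[O:5])[CH:1]=[CH2:9]`

The 2-fluorophenyl member: `Fc1ccccc1/[CH:8]=[CH:1]/[CH2:9][O:5][CH:3]=[CH2:2]>>Fc1ccccc1[C@H:8]([CH2:2][CH:3]=[O:5])[CH:1]=[CH2:9]`

One class holds both reactions shown: taken from left to right as drawn, either one is a Claisen-type [3,3]-sigmatropic rearrangement of an allyl vinyl or allyl aryl ether, sulfide or amine.

The single change between the two structures is the group on C8: a cyanomethyl group in the cyanomethyl member, a 2-fluorophenyl group in the 2-fluorophenyl member. Each left-hand side is an open-chain ether. O5 links C3, the inner carbon of a vinyl unit with C2 as its terminal methylene, to C9, the methylene of an allyl unit whose double bond is C1-C8. Each right-hand side is an aldehyde with C3 as its carbonyl carbon and O5 as its oxygen, and it ends in a terminal alkene made of C1 and C9. For both reactions, C2-C8 is the new bond and O5-C9 is lost. C3-O5 and C9-C1 each rise to a double bond; C2-C3 and C1-C8 each drop to a single bond. The changed group stands on C8 itself on both sides, an atom whose bonds change: on the left C8 is an alkene carbon, on the right a saturated carbon bonded to C1 and C2. In the cyanomethyl member a methylene joins C8, and the cyano group stands on that methylene. In the 2-fluorophenyl member a ring carbon joins C8, and the fluorine stands on the ring carbon adjacent to it.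

At neither level is a structure relaxed again: reactants and products stand as optimised at B3LYP-D3(BJ)/def2-SVP; gas phase and electronic energy are common to the four reaction energies; a reaction energy is, for both members, the difference between the reactant and the product, each at its lowest located minimum, left-hand side subtracted from right-hand side; which member has the lower, that is the more negative, reaction energy is said only for differences above 1.0 kcal/mol.

For the reaction energy at M06-2X/def2-TZVP the calculation returns -15.4 kcal/mol for the cyanomethyl member and -11.0 kcal/mol for the 2-fluorophenyl member; the two differ by 4.4 kcal/mol, with the cyanomethyl member the lower.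

At ωB97M-V/def2-TZVP the cyanomethyl member shows a reaction energy of -18.1 kcal/mol, the 2-fluorophenyl member one of -14.6 kcal/mol; the difference comes to 3.5 kcal/mol, and the lower value belongs to the cyanomethyl member.

The 2-fluorophenyl member's reaction energy less the cyanomethyl member's equals the energy of an exchange on paper, in which the 2-fluorophenyl member's reaction runs forwards and the cyanomethyl member's backwards.

As the level changes, the cyanomethyl member's reaction energy shifts by -2.7 kcal/mol, the 2-fluorophenyl member's by -3.6 kcal/mol; with its sign, the difference is +4.4 kcal/mol before and +3.5 kcal/mol after the change, 0.9 kcal/mol apart.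

From 1,490 reactions of this class 1,459 pairs were formed and counted: 0.3 kcal/mol is the median size of a difference's change, 2.6 kcal/mol that of a reaction energy's shift; in eight pairs out of ten the change is 0.5 kcal/mol or less; a lower member is named at M06-2X/def2-TZVP in 1,037 pairs; at ωB97M-V/def2-TZVP that member stays lower in 982, gives way in none, and the call is too close in 55; that count includes this pair.

Given a further pair from this class, estimate the difference at ωB97M-V/def2-TZVP by the one at M06-2X/def2-TZVP; eight times out of ten the two lie within 0.5 kcal/mol; in 982 of the 1,037 ranked pairs the lower member stays the same; one reaction energy alone shifts by 2.6 kcal/mol in the median, at least double the 0.3 kcal/mol of a difference; the 0.5 kcal/mol reflects how the differences scatter, not how accurate either level is.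

The rule, applied to this pair, misses by 0.9 kcal/mol, outside the 0.5 kcal/mol allowed; and the cyanomethyl member keeps the lower reaction energy from M06-2X/def2-TZVP to ωB97M-V/def2-TZVP.

How often such an estimate holds was counted on some computed cases of the class; for further cases it may hold less often.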